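What barrier and what transition state belong to the step `c1ccc(-c2cc[n:1]cc2)cc1.C[C:6](=[O:7])[O:3][OH:2]>>c1ccc(-c2cc[n+:1]([O-:2])cc2)cc1.C[C:6]([OH:7])=[O:3]`?

The forecaster could see only the structures, the bonds that change and what was asked, with no number of the calculation in view. As drawn, from left to right, this step is an oxidation of a pyridine at nitrogen to its N-oxide by a peracid. Partner A is `c1ccc(-c2cc[n:1]cc2)cc1`, which bears N1, and partner B is `C[C:6](=[O:7])[O:3][OH:2]`, which bears O2, O3, C6, O7 and H2.

The drawing settles the bookkeeping. Partner A is a pyridine ring with a phenyl group on the carbon opposite N1. In partner B, O2 is the outer oxygen of the peroxide link: it bears H2 and is bonded to O3. O3 is bonded to C6, which carries a methyl group and the doubly bonded O7. Across the step, N1-O2 forms and H2-O7 forms, while O2-O3 breaks and O2-H2 breaks. On the acyl side, C6-O7 drops to a single bond and O3-C6 rises to a double bond, so the leaving fragment carries the former H2 on O7. In the product, N1 bears a formal positive charge and O2 a formal negative charge.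

The forecaster reasoned that cleavage of the oxygen-oxygen bond would be easy and that the proton relay would be nearly barrierless once the nitrogen was close. The forecaster concluded that the barrier from the complex should be moderate. At the transition state the oxygen-oxygen bond should be stretched well past its resting length without being fully broken. The proton should need only a short trip. The forecaster pictured it on its way to O7 yet still nearer O2. The forecaster reasoned that bond breaking and bond forming would be equally far along and that the energy released would be substantial but not extreme; it concluded that the transition state should be central.

Now the calculation. The path runs in one stage. For the energies, unless something else is named, an energy here is an electronic energy at ωB97M-V/def2-TZVP on geometries from B3LYP-D3(BJ)/def2-SVP in the gas phase, and a barrier is counted from the complex of the two partners. Computed over the whole path, the step has a reaction energy of -26.7 kcal/mol in electronic energy between the minima at the two ends of the path at ωB97M-V/def2-TZVP//B3LYP-D3(BJ)/def2-SVP in the gas phase. On the way to the transition state, the 1.3 kcal/mol of electronic energy to distort partner A, the 32.0 kcal/mol of electronic energy to distort partner B and the electronic interaction energy of -21.3 kcal/mol between them add up to the barrier of 12.0 kcal/mol in electronic energy above the separated molecules at B3LYP-D3(BJ)/def2-SVP in the gas phase. Counted from the complex, the calculation places the step at a barrier of 31.3 kcal/mol in electronic energy above the complex of the two partners at ωB97M-V/def2-TZVP//B3LYP-D3(BJ)/def2-SVP in the gas phase. The blind forecast of 16.0 kcal/mol for the barrier in electronic energy above the complex of the two partners at ωB97M-V/def2-TZVP//B3LYP-D3(BJ)/def2-SVP in the gas phase lies 15.3 kcal/mol under the calculated value.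

The geometry comes next, beginning with the peroxide link. The optimised structures give O2-O3 at 1.43 Å at the reactant end of the path and O2-O3 at 1.88 Å at the transition state. The forecast of 1.90 Å for O2-O3 is 0.02 Å longer than the calculated value and counts as a hit.

For the proton, the transition state has O2-H2 at 1.01 Å and H2-O7 at 1.59 Å. The forecast of 1.45 Å for H2-O7 is 0.14 Å shorter than the calculated value. At the nitrogen, the structures give N1-O2 at 1.82 Å, and the path ends with N1-O2 at 1.29 Å at the product end of the path.

The electrons are the next question. Charges are IAO charges and bond orders are Wiberg bond orders in the IAO basis, at B3LYP-D3(BJ)/def2-SVP. Between the partners, partner A has given up 0.43 e of charge at the transition state, and partner B has taken up 0.43 e of charge at the transition state. On the attacking atom, the calculation has N1 with a charge of -0.24 e at the reactant end of the path and N1 with a charge of -0.04 e at the transition state. For the departing oxygen, the pair is O3 with a charge of -0.18 e at the reactant end of the path and O3 with a charge of -0.39 e at the transition state. For the frontier orbitals, the gap from the HOMO of partner A to the LUMO of partner B at B3LYP-D3(BJ)/def2-SVP, 6.4 eV, and the gap from the HOMO of partner B to the LUMO of partner A at B3LYP-D3(BJ)/def2-SVP, 6.3 eV, are about the same.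

What remains is how far each bond has come. Around the acyl carbon, the transition state shows a bond order of 1.37 for O3-C6 at the transition state and a bond order of 1.53 for C6-O7. For the forming pair, the bond order of N1-O2 at the transition state, 0.49, is larger than that of H2-O7, 0.17. For the breaking pair, the bond order of O2-O3 at the transition state, 0.45, is smaller than that of O2-H2, 0.69. On the scale from one end of the path to the other, O2-O3 has made 53% of its change in bond order at the transition state, and N1-O2 has made 37% of its change in bond order. For the proton, H2-O7 has made 25% of its change in bond order, and O2-H2 has made 1% of its change in bond order. On average the four forming and breaking bonds stand at 29% of their change in bond order. As for the place of the transition state on the path, the blind forecast that the transition state would be central does not hold: the transition state is early.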